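Exam question: trace the step `N#C[C:3]#[N+:1][O-:4].C[C:7](c1ccc(OC(F)(F)F)cc1)=[S:2]>>C[C@:7]1(c2ccc(OC(F)(F)F)cc2)[O:4][N:1]=[C:3](C#N)[S:2]1` from its two reactants to its product, naming the bonds that change, the height of the barrier and the order in which the new bonds appear.

Two bonds have to be made, C3-S2 and O4-C7. No bond is drawn as broken outright. S2-C7 drops to a single bond, and C3-N1, drawn triple on the left, is drawn double on the right. N1 stays bonded to O4 on both sides. In `N#C[C:3]#[N+:1][O-:4]` the chain runs from the cyano group on C3 through N1, which carries the formal plus charge, to O4, which carries the formal minus charge. In `C[C:7](c1ccc(OC(F)(F)F)cc1)=[S:2]` C7 is doubly bonded to S2 and carries a methyl group and a benzene ring with a para trifluoromethoxy group. Each end of the three-atom unit C3, N1, O4 takes one atom of S2-C7: C3 goes to S2, and O4 goes to C7. The new ring holds five atoms: C7, O4, N1, C3 and S2. C7 then bears O4, S2, the methyl group and the benzene ring, and C3 keeps its cyano group.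

The step drawn here, read from left to right, is a 1,3-dipolar cycloaddition of a nitrile oxide to a thiocarbonyl group.

Two conventions apply. Here the level is B3LYP-D3(BJ)/def2-SVP in the gas phase, energies are told in electronic energy and a barrier is measured from the complex of the two partners, save where something else is named. By bond order is meant the Wiberg bond order in the IAO basis, by charge the IAO charge.

How high above the complex of the two partners does the transition state stand? The calculation gives a 10.5 kcal/mol barrier above the complex of the two partners, in electronic energy at B3LYP-D3(BJ)/def2-SVP in the gas phase. Beside it stands a 12.6 kcal/mol barrier above the complex of the two partners, in electronic energy at ωB97M-V/def2-TZVP//B3LYP-D3(BJ)/def2-SVP in the gas phase.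

Where on the path does the transition state lie? The transition state comes at 24% of the stretch of the path in which the bonds change. The bonds to look at now are C3-S2 and O4-C7: once 25% of the stretch of the path in which the bonds change lies behind, the electronic energy at B3LYP-D3(BJ)/def2-SVP in the gas phase has come to 10.5 kcal/mol above the complex of the two partners; C3-S2 measures 2.36 Å (bond order 0.33), O4-C7 measures 2.55 Å (0.14).

How far have C3-S2 and O4-C7 changed at the transition state? At the transition state the two forming bonds stand, on average, at 22% of their change in bond order; under 40% counts as early and over 60% as late, so it is early; the per cent of the stretch measures something else, the place on the way. Which of C3-S2 and O4-C7 has come further there? At the transition state, O4-C7 is less advanced than C3-S2.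

Across the whole path, do C3-S2 and O4-C7 change together or one after the other? Along the path C3-S2 changes before O4-C7. By what point has each of C3-S2 and O4-C7 made half of its change? C3-S2 has made half of its change by 36% of the stretch of the path in which the bonds change, and O4-C7 has made half of its change by 67% of that stretch. The path runs in one stage.

Now turn again to C3-S2 and O4-C7: once 99% of the stretch of the path in which the bonds change lies behind, the electronic energy at B3LYP-D3(BJ)/def2-SVP in the gas phase has come to 20.6 kcal/mol below the complex of the two partners; C3-S2 measures 1.78 Å (bond order 1.01), O4-C7 measures 1.50 Å (0.86).

The point at 99% of that stretch is not the path's end: its energy stands 4.6 kcal/mol above the minimum at the product end of the path. Computed for the step is a -25.2 kcal/mol reaction energy between the minima at the two ends of the path, in electronic energy at B3LYP-D3(BJ)/def2-SVP in the gas phase. On the same geometries the more reliable ωB97M-V/def2-TZVP gives this step a reaction energy of -38.8 kcal/mol.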